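`CC[C:2](=[CH2:3])[CH:9]=[O:8].C1C[CH:7]=[CH:5]O1>>CC[C:2]1=[CH:9][O:8][C@@H:7]2CCO[C@@H:5]2[CH2:3]1`

`Br[C:2](=[CH2:3])[CH:9]=[O:8].C1C[CH:7]=[CH:5]O1>>Br[C:2]1=[CH:9][O:8][C@@H:7]2CCO[C@@H:5]2[CH2:3]1`

As drawn, from left to right, either reaction is a hetero-Diels-Alder reaction of a heterodiene with an alkene.

What stays the same in both reactions is the alkene partner: a five-membered ring with one oxygen in it and a double bond between C5 and C7, where C5 carries the ring oxygen. The heterodiene keeps its frame as well, a chain of four atoms, C3, C2, C9 and O8, running from a methylene end to an aldehyde group. In the ethyl member and the bromo member alike, two bonds form: C3-C5 closes from the methylene end onto the oxygen-bearing ring carbon, and O8-C7 closes from the aldehyde oxygen onto the other alkene carbon. C3-C2 drops to a single bond, C9-O8 drops to a single bond and C5-C7 drops to a single bond, while C2-C9 rises to a double bond. No atom leaves either molecule. The one group that differs sits on C2: an ethyl group in the ethyl member, a bromine atom in the bromo member. C2 takes on no new partner itself; it stands directly next to C3, which does. Each product has a new six-membered ring of O8, C9, C2, C3, C5 and C7, fused to the old five-membered ring at C5 and C7, with a double bond between C2 and C9 and the ethyl group or the bromine still on C2.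

The kind of energy and the medium stay the same throughout: electronic energy, in the gas phase; one set of geometries, from B3LYP-D3(BJ)/def2-SVP, serves both levels; at 1.0 kcal/mol or less a gap counts as too close to call; for either member a barrier is the height above the separated molecules.

The ethyl member comes to a barrier of 28.8 kcal/mol at M06-2X/def2-TZVP, the bromo member to one of 24.5 kcal/mol; between the two lies a gap of 4.3 kcal/mol, the bromo member being the lower.

At ωB97M-V/def2-TZVP, the ethyl member has a barrier of 28.9 kcal/mol and the bromo member one of 24.9 kcal/mol: the bromo member has the lower barrier, by 4.0 kcal/mol.

Set against M06-2X/def2-TZVP, ωB97M-V/def2-TZVP moves the ethyl member's barrier by +0.1 kcal/mol and the bromo member's by +0.4 kcal/mol; the bromo member's barrier less the ethyl member's makes a gap of -4.3 kcal/mol before the change and of -4.0 kcal/mol after, a move of 0.3 kcal/mol.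

Among 112 counted pairs that 141 reactions of the class form, a gap moves by 0.3 kcal/mol in the median where a barrier moves by 0.4 kcal/mol (sizes alone), and by 0.4 kcal/mol or less in eight pairs of ten; 69 of the pairs have a gap that is called at M06-2X/def2-TZVP: at ωB97M-V/def2-TZVP the order is kept in 66 of these, turned round in none and too close to call in 3; this pair is among those counted.

Where a further pair of the class comes in, the estimate of the gap at ωB97M-V/def2-TZVP is the gap at M06-2X/def2-TZVP, to within 0.4 kcal/mol in eight cases of ten; against a gap's 0.3 kcal/mol, a barrier's own median move is 0.4 kcal/mol: more, but not twice as much; the 0.4 kcal/mol comes from the spread of the gaps' moves and says nothing of the error of either level.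

For this pair the gap's move is 0.3 kcal/mol: within the 0.4 kcal/mol that covers eight cases of ten; the order of the two holds, with the bromo member the lower at M06-2X/def2-TZVP as at ωB97M-V/def2-TZVP.

How often such an estimate holds was counted on some computed cases of the class; for further cases it may hold less often.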